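`CC(C)/[CH:4]=[S+:9]/[O-:6].C1CC1[CH:2]=[CH2:7]`

An isopropyl group and one hydrogen sit on C4, the carbon end of the sulfine `CC(C)/[CH:4]=[S+:9]/[O-:6]`. C4 is double-bonded to S9, which carries the positive formal charge and bears O6, the atom with the negative formal charge. In the alkene `C1CC1[CH:2]=[CH2:7]`, a cyclopropyl group and one hydrogen sit on C2, while C7 is a bare methylene end with two hydrogens. The reaction as drawn is `CC(C)/[CH:4]=[S+:9]/[O-:6].C1CC1[CH:2]=[CH2:7]>>CC(C)[C@@H:4]1[S:9][O:6][CH2:7][C@H:2]1C1CC1`. As drawn, from left to right, this step is a 1,3-dipolar cycloaddition of a sulfine (a thiocarbonyl oxide) to an alkene. This sulfine has two forms, and this step starts from the one with the larger group on carbon across from the oxygen; its barrier and reaction energy count from that form alone. Two bonds form in this step: C4-C2 joins the sulfine carbon to the alkene carbon that bears the cyclopropyl group, and O6-C7 joins the sulfine oxygen to the methylene end. C4-S9 drops to a single bond, and C2-C7 drops to a single bond. At the saddle point the reacting atoms form a ring of five atoms, and the arrangement is exo, with cyclopropyl as the reference group. In the product `CC(C)[C@@H:4]1[S:9][O:6][CH2:7][C@H:2]1C1CC1`, the new ring holds sulfur bonded directly to oxygen, and the formal charges are gone. C4 and C2 are now drawn as stereocentres, C4 bearing the isopropyl group and C2 the cyclopropyl group, and C7 is a methylene bonded to oxygen. One level throughout, B3LYP-D3(BJ)/def2-SVP, geometries and harmonic frequencies included; 298.15 K, ideal gases at 1 atm each; in this class two molecules meet at the saddle point; each barrier is taken from the separated molecules. A free energy of activation holds more than the electronic barrier: the changes in zero-point energy and thermal enthalpy, and the entropy change times minus the temperature. In free energy the barrier of this step reads 26.6 kcal/mol, in electronic energy 12.2 kcal/mol: they differ by the correction, +14.4 kcal/mol. At the saddle point the two partners travel and tumble as one body; the free motion that is lost shows in the entropy term, +13.5 kcal/mol by itself. 491 steps of the class are counted: their median correction is +14.9 kcal/mol, and four of five run from +14.0 kcal/mol to +15.8 kcal/mol; this step's correction lies inside that range. To estimate a further step of this class, add 14.9 kcal/mol to its electronic barrier and expect to be within 0.9 kcal/mol, as for at least four in five counted steps. Applied here the rule yields 27.1 kcal/mol, the calculation 26.6 kcal/mol; that leaves 0.5 kcal/mol, which is inside the margin. A basis as small as def2-SVP describes oxidised sulfur poorly. This step's electronic barrier is better taken from ωB97M-V/def2-TZVP, which on the same geometries gives 23.4 kcal/mol.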